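Notes on the step as drawn. On the left, the alcohol `OCc1ccccc1F` has its hydroxyl group on a benzylic carbon, and the aldehyde `CC(C)C=O` has an isopropyl group on its carbonyl carbon. With labels, the whole step is `Fc1ccccc1[CH2:3][OH:6].CC(C)[CH:9]=[O:1]>>Fc1ccccc1[CH:3]=[O:6].CC(C)[CH2:9][OH:1]`. The step drawn here, read from left to right, is an uncatalysed transfer of two hydrogens from an alcohol to a carbonyl group.

Alcohol partner. The benzene ring is six-membered and has two substituents on neighbouring ring carbons: a fluorine and the side chain. The side-chain carbon is C3. It bears the ring, O6, H3 and one unnamed hydrogen. O6 bears H6 and is otherwise joined only to C3. The fluorine is ortho to the side chain. Neither the fluorine nor the ring carbons carry a label, and none of their bonds changes.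

Carbonyl partner. C9 is the aldehyde carbon. It bears one hydrogen, the isopropyl group, and O1 through a double bond. O1 has no hydrogen on it. The isopropyl group has two methyl groups and one hydrogen on the carbon joined to C9, and none of its bonds changes. Both molecules are neutral as drawn, and the equation holds no third species.

Now the bonds. H3 changes partner from C3 to C9: H3-C3 breaks and H3-C9 forms. H6 changes partner from O6 to O1: O6-H6 breaks and H6-O1 forms. That is two bonds formed and two broken, all four of them to hydrogen. C3-O6 rises to a double bond, and C9-O1 drops to a single bond.

What is new on the right: `[O:6]=[CH:3]c1ccccc1F` has an aldehyde carbon at C3, with O6 as its carbonyl oxygen, and `CC(C)[CH2:9][OH:1]` has a primary alcohol, with the former H3 on the methylene carbon C9 and the former H6 on O1.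

Both barriers count from the separated molecules, at B3LYP-D3(BJ)/def2-SVP, with geometries and harmonic frequencies of that level, as ideal gases at 298.15 K and 1 atm each; in this class two molecules meet at the saddle point. A Gibbs free energy of activation adds to the electronic barrier the changes in zero-point energy, thermal enthalpy and, times minus the temperature, entropy. This reaction's barrier: 15.7 kcal/mol in electronic energy, 26.1 kcal/mol in free energy; the correction is +10.4 kcal/mol. Two molecules become one unit at the saddle point, so free motion turns into vibration: the entropy term alone comes to +13.9 kcal/mol. In the 91 reactions counted for this class the median correction is +9.7 kcal/mol, four in five from +8.9 kcal/mol to +10.4 kcal/mol; here it lies at the upper end of that range. Among these reactions a correction of +9.7 kcal/mol brought the electronic barrier to the one in free energy, within a margin of 0.8 kcal/mol, in at least four cases in five. 15.7 kcal/mol plus 9.7 kcal/mol makes 25.4 kcal/mol; computed: 26.1 kcal/mol; the gap, 0.7 kcal/mol, lies inside the margin. On the same geometries the more reliable ωB97M-V/def2-TZVP gives this step an electronic barrier of 25.1 kcal/mol.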